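Notes to self, one step: `CC[CH:9]=[N+:2]=[N-:5].c1ccc([C:4]#[CH:6])nc1>>CC[C@H:9]1[N:2]=[N:5][CH:6]=[C:4]1c1ccccn1`.

On seeing these structures the forecaster thought that the diazo carbon C9 would be electron rich and that the pyridyl ring would make the alkyne electron poor. As drawn, from left to right, this step is a 1,3-dipolar cycloaddition of a diazo compound to an alkyne. Partner A is `CC[CH:9]=[N+:2]=[N-:5]`, which bears N2, N5 and C9, and partner B is `[CH:6]#[C:4]c1ccccn1`, which bears C4 and C6.

What can be read off the drawing: C9 carries the ethyl group and one hydrogen, C4 carries the pyridyl ring, and C6 is the alkyne end with its hydrogen. Two bonds form, C9-C4 and N5-C6. The product ring has five atoms: C9, N2, N5, C6 and C4. In the drawn product C9-N2 drops to a single bond and C4-C6 drops to a double bond.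

The forecaster reasoned that the occupied orbital of partner A would pair with the empty orbital of partner B. The forecaster reasoned that this empty orbital would have its larger lobe on C6. Attack of C9 on C4 should then be the less favoured of the two orientations. The ethyl group on C9 and the pyridyl ring on C4 should also meet at the forming carbon-carbon bond and add to the cost. The forecaster concluded that both points would push the barrier up.

For the geometry, the forecaster expected N5-C6 to be the longer of the two forming bonds at the saddle point, since C9 should be the more nucleophilic end and C4 should carry the conjugating ring. The meeting of the ethyl and pyridyl groups should also keep C9-C4 from becoming very short. Both distances should stay far from their final values, and the alkyne should bend only mildly. A strongly exothermic ring closure should go with that picture, and the forecaster concluded that the transition state would be early.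

Now the calculation, starting at the saddle point. The optimised structure has a single imaginary frequency of 395i cm-1. In that motion, C9-C4 makes up 57% of the stretching of the two forming bonds in the imaginary mode, and N5-C6 makes up 43% of the stretching of the two forming bonds in the imaginary mode.

Following the carbon-carbon bond to the end of the path gives a C9-C4 distance of 1.50 Å at the product end of the path, while the saddle point has a C9-C4 distance of 2.26 Å at the transition state. The forecast of 2.30 Å for C9-C4 came out 0.04 Å too long, which counts as a hit.

The nitrogen-carbon bond ends the path with an N5-C6 distance of 1.42 Å at the product end of the path, and the saddle point has an N5-C6 distance of 2.37 Å at the transition state. The forecast of 2.45 Å for N5-C6 came out 0.08 Å too long, which counts as a hit.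

Next comes the bonding at the saddle point, and by bond order is meant the Wiberg bond order in the IAO basis, by charge the IAO charge, at B3LYP-D3(BJ)/def2-SVP. The bond order of C9-C4 at the transition state, 0.28, and that of N5-C6, 0.24, are about the same. The bonds already present in the partners show a bond order of 1.32 for C9-N2 at the transition state, a bond order of 2.52 for C4-C6 and a bond order of 2.29 for N2-N5. Measured against the two ends of the path, C9-C4 has made 28% of its change in bond order, and N5-C6 has made 21% of its change in bond order. The two forming bonds have made 24% of their change in bond order on average. The blind forecast that the transition state would be early holds: the transition state is early.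

That leaves the energies. Unless something else is named, an energy here is an electronic energy at ωB97M-V/def2-TZVP on geometries from B3LYP-D3(BJ)/def2-SVP in the gas phase and a barrier is counted from the separated molecules. The ring closure as a whole comes to a -62.8 kcal/mol reaction energy between the separate, relaxed molecules of the two sides, in electronic energy at ωB97M-V/def2-TZVP//B3LYP-D3(BJ)/def2-SVP in the gas phase. For the climb to the saddle point, the calculation arrives at a barrier that comes to 10.5 kcal/mol above the separated molecules, in electronic energy at ωB97M-V/def2-TZVP//B3LYP-D3(BJ)/def2-SVP in the gas phase. The blind forecast of 17.5 kcal/mol for the barrier in electronic energy above the separated molecules at ωB97M-V/def2-TZVP//B3LYP-D3(BJ)/def2-SVP in the gas phase came out 7.0 kcal/mol too high.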